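You are after the bonds to be made and broken, and the labelled drawing is where you find them: `C[C:3](=[O:7])[C:9](C1CCCC1)=[C:8]=[O:4].FC(F)(F)[CH:5]=[O:1]>>C[C:3]1=[C:9](C2CCCC2)[C:8](=[O:4])[O:1][C@H:5](C(F)(F)F)[O:7]1`. As drawn, from left to right, this step is a [4+2] cycloaddition of an alpha-oxoketene with a carbonyl compound to a 1,3-dioxin-4-one.

Which bonds are new on the product side? Two of them: O7-C5 and C8-O1. Which are gone? No pair of bonded atoms comes apart as drawn; what goes is the second bond of three double bonds. O7-C3 drops to a single bond, C9-C8 drops to a single bond, C5-O1 drops to a single bond, and C3-C9 rises to a double bond.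

What are you starting from? On the left stands `C[C:3](=[O:7])[C:9](=[C:8]=[O:4])C1CCCC1`. C8 is its ketene carbon, double-bonded to O4 and to C9. C9 carries the cyclopentyl ring and is joined to C3, the carbonyl carbon of an acetyl group, whose oxygen is O7. The partner is trifluoroacetaldehyde, `[O:1]=[CH:5]C(F)(F)F`: C5 is the aldehyde carbon, double-bonded to O1, and it carries one hydrogen and the trifluoromethyl group.

And what do you end with? On the right stands a single molecule, `C[C:3]1=[C:9](C2CCCC2)[C:8](=[O:4])[O:1][C@H:5](C(F)(F)F)[O:7]1`, with six atoms in its new ring. The methyl group stands on C3 and the cyclopentyl ring on C9, at the two ends of the ring's carbon-carbon double bond. C8 is now a carbonyl carbon whose second neighbour in the ring is O1. C5 stands between the ring oxygens O7 and O1, and it is a stereocentre, drawn with one configuration.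

The energies are electronic, in the gas phase; the geometries come from B3LYP-D3(BJ)/def2-SVP and stay the same at both levels; a reaction energy is the difference between the separate, relaxed molecules of the two sides. From M06-2X/def2-TZVP to ωB97M-V/def2-TZVP this step's reaction energy goes from -35.7 kcal/mol to -34.1 kcal/mol: the reaction energy shifts by +1.6 kcal/mol. Within the class, over 473 counted steps, the same change of level shifts the reaction energy by +1.9 kcal/mol in the median, by +1.2 kcal/mol to +2.5 kcal/mol in eight of ten; among those counted, this step lies inside that span. For a further step in this class, its reaction energy at M06-2X/def2-TZVP plus 1.9 kcal/mol stands for the one at ωB97M-V/def2-TZVP, with a margin of 0.7 kcal/mol (how far the span above reaches from its median); such a margin covers the move from one level to the other and says nothing of the error left at the second. On this step: -35.7 kcal/mol plus 1.9 kcal/mol gives -33.8 kcal/mol; at ωB97M-V/def2-TZVP the calculation gives -34.1 kcal/mol; the difference, 0.3 kcal/mol, is inside the margin.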